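The step in front of me: `O=C[C:5]([CH:7]=[CH2:9])=[CH2:6].c1cncc(C[CH:2]=[O:4])c1>>O=C[C:5]1=[CH:7][CH2:9][O:4][C@@H:2](Cc2cccnc2)[CH2:6]1`. The forecaster reasoned that the formyl group on C5 would pull electron density out of the carbon chain and make that chain a poor donor.

The step drawn here, read from left to right, is a hetero-Diels-Alder reaction of a diene with a heterodienophile.

Partner A is `[CH2:9]=[CH:7][C:5](=[CH2:6])C=O`, which bears C5, C6, C7 and C9, and partner B is `[O:4]=[CH:2]Cc1cccnc1`, which bears C2 and O4. I read the drawing before anything else. C6-C2 and C9-O4 form, and a ring of six atoms closes. C2-O4 drops to a single bond. C5-C7 rises to a double bond. C6-C5 and C7-C9 drop to single bonds. I fix those changes and go back to the forecaster.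

The forecaster reasoned that the carbonyl of partner B would accept electrons at its carbon end. It expected a mismatch, with neither partner pushing strongly toward the other. That mismatch should push the barrier up for a pericyclic step. The forecaster expected a further cost in free energy from the freedom lost when two molecules combine.

Then the lengths. The forecaster judged C2 to be the electrophilic end. It reasoned that conjugation through C5 would assist the attack by C6. C6-C2 should therefore be considerably advanced at the transition state. The forecaster expected C9-O4 to lag and stay long. The forecaster concluded that the transition state would be central on average over both bonds.

I leave the forecast there and open the calculation. My first question is whether a true saddle point exists. The optimised structure has a single imaginary frequency of 571i cm-1. The path runs in one stage. Of the stretching of the two forming bonds in the imaginary mode, C6-C2 makes up 68%.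

I take the carbon-carbon bond now. The saddle point shows C6-C2 measuring 2.02 Å at the transition state. For that bond, the forecast of 2.05 Å for C6-C2 is 0.03 Å longer than the calculated value and counts as a hit.

I move to the carbon-oxygen bond. The same structure has C9-O4 measuring 2.08 Å. The forecast of 2.35 Å for C9-O4 is 0.27 Å longer than the calculated value.

I check where these two bonds end. The closed ring has C6-C2 measuring 1.53 Å at the product end of the path and C9-O4 measuring 1.41 Å.

Now I need energies. Unless something else is named, an energy here is a free energy (harmonic, 1 M) at ωB97M-V/def2-TZVP on geometries from B3LYP-D3(BJ)/def2-SVP in the gas phase and a barrier is counted from the separated molecules.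

I ask what it costs to bend the partners into place. The electronic distortion energy of partner A at B3LYP-D3(BJ)/def2-SVP in the gas phase, 25.4 kcal/mol, is larger than that of partner B, 15.0 kcal/mol. Against that stands an electronic interaction energy of -25.5 kcal/mol between the two distorted partners at the transition state at B3LYP-D3(BJ)/def2-SVP in the gas phase.

I note the bare climb next. The calculation gives a 15.0 kcal/mol barrier above the separated molecules, in electronic energy at B3LYP-D3(BJ)/def2-SVP in the gas phase.

The number I am after is a 37.2 kcal/mol barrier above the separated molecules, in free energy (harmonic, 1 M) at ωB97M-V/def2-TZVP//B3LYP-D3(BJ)/def2-SVP in the gas phase. The blind forecast of 31.0 kcal/mol for the barrier in free energy (harmonic, 1 M) above the separated molecules at ωB97M-V/def2-TZVP//B3LYP-D3(BJ)/def2-SVP in the gas phase lies 6.2 kcal/mol under the calculated value.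

I write down where the step ends. The two sides differ by a -15.4 kcal/mol reaction energy between the separate, relaxed molecules of the two sides, in free energy (harmonic, 1 M) at ωB97M-V/def2-TZVP//B3LYP-D3(BJ)/def2-SVP in the gas phase.

Last, I look inside the saddle point, and I fix the convention. Charges are IAO charges and bond orders are Wiberg bond orders in the IAO basis, at B3LYP-D3(BJ)/def2-SVP.

I begin with the bonds being made. The structure carries C6-C2 with a bond order of 0.48 at the transition state and C9-O4 with a bond order of 0.33.

I go around the chain of partner A. It carries C5-C7 with a bond order of 1.35, C6-C5 with a bond order of 1.36 and C7-C9 with a bond order of 1.50.

The carbonyl of partner B has C2-O4 with a bond order of 1.44.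

I compare two atoms with their starting points. The path begins with C9 with a charge of -0.26 e at the reactant end of the path, and the saddle point has C9 with a charge of -0.13 e at the transition state. The oxygen goes from O4 with a charge of -0.38 e at the reactant end of the path to O4 with a charge of -0.44 e at the transition state.

I turn the bond orders into progress. C6-C2 has covered 48% of the way to its product bond order. C9-O4 has covered 34% of the way to its product bond order. On average the two forming bonds stand at 41% of their change in bond order.

As to the look of the saddle point, the blind forecast that the transition state would be central holds: the transition state is central.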